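What happens, bond by bond, when this five-membered ring reacts?

Look at what sits on the ring in `CC[n:7]1[n:8][c:1](-c2ccc(Cl)cc2)[o:4][c:5]1=O>>CC[N-:7][N+:8]#[C:1]c1ccc(Cl)cc1.O=[C:5]=[O:4]`. An ethyl group sits on N7, and a chlorophenyl group sits on C1. The ring runs N7, N8, C1, O4, C5 and back to N7, and C5 also carries a carbonyl oxygen. Two ring bonds break: C1-O4 and N7-C5. In the products as drawn, carbon dioxide holds C5 and O4, now joined by a double bond, while N7, N8 and C1 stay in an open chain. That chain has a formal negative charge on N7, a formal positive charge on N8 and a triple bond drawn between N8 and C1. As drawn, from left to right, this step is a loss of carbon dioxide from a 1,3,4-oxadiazol-2(3H)-one to a nitrile imine.

The forecaster reasoned that the whole cost would lie in breaking the two ring bonds. The forecaster judged that the products would be far less stable than the closed ring, so the transition state should sit late and should look like the separating fragments. The forecaster thought that N7-C5 should be short and strong, with double-bond character from the lone pair on nitrogen. It expected C1-O4 to stretch more easily, since N8 and the chlorophenyl group should take up the positive character developing at C1. C1-O4 should therefore lengthen first, and N7-C5 should give way afterwards. The forecaster pictured all of this as one stage through a single saddle with no intermediate. The forecaster assumed that the aryl and ethyl groups would help but that they could not remove the cost of unmaking the ring.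

Now for the calculation, starting with one convention: unless the sentence names something else, read every energy as electronic energy at B3LYP-D3(BJ)/def2-SVP in the gas phase and every barrier as measured from the minimum at the reactant end of the path. For the bonds, by bond order is meant the Wiberg bond order in the IAO basis.

Watch C1-O4 and N7-C5 along the path. 3% into the stretch of the path in which the bonds change, the electronic energy at B3LYP-D3(BJ)/def2-SVP in the gas phase stands at 15.1 kcal/mol above the minimum at the reactant end of the path; C1-O4 is 1.52 Å long (bond order 0.94), N7-C5 is 1.38 Å long (1.10).

Do the two bonds change together or one after the other? The blind forecast that C1-O4 would change before N7-C5 along the path holds: along the path N7-C5 lags behind C1-O4. C1-O4 reaches half of its change at 27% of the stretch of the path in which the bonds change, and N7-C5 reaches half of its change at 58% of that stretch.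

Where does the transition state lie? The transition state lies at 55% of that stretch. At the transition state, C1-O4 is further along than N7-C5. The blind forecast that the transition state would be late holds: early or late is judged here by the bond orders: on average the two breaking bonds have come 68% of their way at the transition state (early under 40%, late over 60%), which makes it late; the place on the way, in per cent of the stretch, is a second measure. On the course of the change, the blind forecast that the path would run in one stage holds: along the path the bonds change in one stage.

So how high is the transition state? The calculation gives a 60.7 kcal/mol barrier in electronic energy above the minimum at the reactant end of the path at ωB97M-V/def2-TZVP//B3LYP-D3(BJ)/def2-SVP in the gas phase. The path itself carries a 54.8 kcal/mol barrier in electronic energy above the minimum at the reactant end of the path at B3LYP-D3(BJ)/def2-SVP in the gas phase. The blind forecast of 38.0 kcal/mol for the barrier in electronic energy above the minimum at the reactant end of the path at B3LYP-D3(BJ)/def2-SVP in the gas phase came out 16.8 kcal/mol too low.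

One more look at C1-O4 and N7-C5 remains. 99% into the stretch of the path in which the bonds change, the electronic energy at B3LYP-D3(BJ)/def2-SVP in the gas phase stands at 48.7 kcal/mol above the minimum at the reactant end of the path; C1-O4 is 2.96 Å long (bond order 0.01), N7-C5 is 2.25 Å long (0.14). The point at 99% of that stretch is not the path's end: its energy stands 6.0 kcal/mol above the minimum at the product end of the path. The step comes with a reaction energy that comes to 42.7 kcal/mol in electronic energy between the minima at the two ends of the path at B3LYP-D3(BJ)/def2-SVP in the gas phase.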